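The azide `Cc1ccc([N:2]=[N+:7]=[N-:5])cc1` carries a 4-methylphenyl group on N2, and the azide `C[Si](C)(C)[N:2]=[N+:7]=[N-:5]` carries a trimethylsilyl group at that position; the partner in both reactions is `C/[CH:6]=[CH:3]/C=O`. On this partner C6 bears a methyl group and C3 bears the aldehyde group. N2 takes a new bond to C6 and N5 takes a new bond to C3, so a ring of five atoms closes. C6-C3 drops to a single bond, and N2-N7 drops to a single bond. The one change between the two reactions thus sits directly on an atom that gains a bond.

From the structures alone, one would expect the difference to lie wholly in the group on N2. The forecaster reasoned that the 4-methylphenyl group would be conjugated with the azide and that part of this conjugation would be given up on pyramidalization of N2. The forecaster pictured the trimethylsilyl group as a strong sigma donor with no pi system to conjugate, and it reasoned that the terminal nitrogen would be more nucleophilic toward C3. The forecaster concluded that the trimethylsilyl member should have the lower barrier. The forecaster expected a gap of a definite size.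

Barriers are counted from the separated molecules; unless something else is named they are given in electronic energy, in the gas phase, at ωB97M-V/def2-TZVP//B3LYP-D3(BJ)/def2-SVP. On the ordering of the two barriers: the blind forecast that the trimethylsilyl member would have the lower barrier does not hold: the barrier in electronic energy above the separated molecules at ωB97M-V/def2-TZVP//B3LYP-D3(BJ)/def2-SVP in the gas phase for the trimethylsilyl member, 18.8 kcal/mol, is higher than that for the 4-methylphenyl member, 17.1 kcal/mol. The blind forecast of 2.5 kcal/mol for the gap by which the trimethylsilyl member would lie below the other, both barriers taken in electronic energy above the separated molecules at ωB97M-V/def2-TZVP//B3LYP-D3(BJ)/def2-SVP in the gas phase, came out 4.2 kcal/mol too large. In the calculation, the barrier in electronic energy above the separated molecules at ωB97M-V/def2-TZVP//B3LYP-D3(BJ)/def2-SVP in the gas phase of the 4-methylphenyl member lies 1.7 kcal/mol below that of the trimethylsilyl member.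

The transition state of each member has its reacting atoms in a ring of five atoms, with the aldehyde carbonyl group s-cis to the reacting double bond beside it. The atom to look at next is N2, the one carrying the varied group. By bond order is meant the Wiberg bond order in the IAO basis, by charge the IAO charge, at B3LYP-D3(BJ)/def2-SVP. At that atom, the charge on N2 at the transition state of the 4-methylphenyl member, -0.17 e, is more positive than that at the transition state of the trimethylsilyl member, -0.41 e. N5 is the other nitrogen taking a new bond. On this terminal atom of the azide, the charge on N5 at the transition state of the trimethylsilyl member, -0.16 e, is more negative than that at the transition state of the 4-methylphenyl member, -0.13 e. Turning to the carbon side of the ring, the two members are about the same in the share of its change in bond order that N2-C6 has made, the share of its change in bond order that N5-C3 has made, the charge on C6 and the charge on C3, all at the transition state.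

The step ends at `Cc1ccc(N2N=N[C@@H](C=O)[C@@H]2C)cc1` for one member and at `C[C@@H]1[C@@H](C=O)N=NN1[Si](C)(C)C` for the other. Between the two sides of the step, the reaction energy in electronic energy between the separate, relaxed molecules of the two sides at ωB97M-V/def2-TZVP//B3LYP-D3(BJ)/def2-SVP in the gas phase for the 4-methylphenyl member, -26.3 kcal/mol, is lower than that for the trimethylsilyl member, -20.6 kcal/mol. For the reader's comparison with the barriers above, the barrier in electronic energy above the separated molecules at B3LYP-D3(BJ)/def2-SVP in the gas phase for the trimethylsilyl member, 12.7 kcal/mol, and that for the 4-methylphenyl member, 11.8 kcal/mol, are about the same.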